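`CC(O)(O)[CH:6](C)[N+:3]#[C-:4]`

You have one molecule in front of you, and the place to begin is the carbon C6, which carries an isocyano group and stands next to a carbon bearing two hydroxyl groups: `CC(O)(O)[CH:6](C)[N+:3]#[C-:4]>>CC(O)(O)[CH:6](C)[C:4]#[N:3]`. In this step a carbon-carbon bond forms and a carbon-nitrogen bond breaks; the steps of its class, steps that start from one molecule, taken from a public data set and computed anew, all share this pattern of bonds between the same elements. The class takes in which changing bonds share an atom and leaves out all else in a structure; in size the members go up to 10 non-hydrogen atoms. What exactly does C6 carry? It has four partners: one hydrogen, one methyl group, the neighbouring carbon with its two hydroxyl groups and its own methyl group, and N3 of the isocyano group. And what does that group look like as drawn? N3 and C4 are joined by a triple bond, N3 bears the formal positive charge, C4 bears the formal negative charge, and C4 is the terminal atom. The hydroxyl groups stand one carbon away from C6, on an atom outside the changing bonds. Which bonds change, then? C6-N3 breaks and C6-C4 forms. Both changing bonds meet at C6, and C4 and N3 are bonded to each other, so the reacting atoms are C6, N3 and C4. What is new in the product? The new bond is C6-C4: C6 now bears a cyano group through C4, N3 is the terminal atom, and the formal charges are gone. One level throughout, B3LYP-D3(BJ)/def2-SVP, gas phase, geometries and harmonic frequencies included; in this class one molecule passes through the saddle point; each barrier is taken from the minimum at the reactant end of the path. Zero-point energy is what a molecule's vibrations keep at absolute zero; a barrier takes in its change from starting point to saddle point. -1.7 kcal/mol: that is the correction of this step, whose barrier is 42.9 kcal/mol in electronic energy and 41.2 kcal/mol with zero-point energy. 135 steps counted for the class: a median correction of -1.7 kcal/mol, four in five between -2.8 kcal/mol and -1.0 kcal/mol; this step's correction lies inside that range. The rule to carry over: electronic barrier less 1.7 kcal/mol gives the barrier with zero-point energy, within 1.1 kcal/mol for at least four in five counted steps. On this step the rule predicts 41.2 kcal/mol, the calculation finds 41.2 kcal/mol, 0.0 kcal/mol away, inside the margin.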